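The case turns on two small molecules and the two ways in which they can be joined. In the sulfine `Clc1ccc(/[CH:3]=[S+:8]/[O-:6])cc1`, the carbon C3 carries a chlorophenyl ring and one hydrogen and is double-bonded to S8. S8 bears a formal positive charge and is bound to O6, which bears a formal negative charge. The three atoms form a chain whose ends are C3 and O6. The alkyne `C[C:5]#[C:9]CC#N` is unsymmetrical: C5 carries a methyl group, and C9 carries a cyanomethyl group, with a methylene standing between the triple bond and the cyano group.

Two pairings are possible, and each makes two new bonds. On path 1, C3-C5 forms and O6-C9 forms, and the product is `C[C:5]1=[C:9](CC#N)[O:6][S:8][C@H:3]1c1ccc(Cl)cc1`. On path 2, drawn as `Clc1ccc(/[CH:3]=[S+:8]/[O-:6])cc1.C[C:5]#[C:9]CC#N>>C[C:5]1=[C:9](CC#N)[C@@H:3](c2ccc(Cl)cc2)[S:8][O:6]1`, C3-C9 forms and O6-C5 forms, and the product is `C[C:5]1=[C:9](CC#N)[C@@H:3](c2ccc(Cl)cc2)[S:8][O:6]1`. In either product C3-S8 drops to a single bond, C5-C9 drops from a triple to a double bond, and a ring of five atoms holds C3, S8, O6 and the two former alkyne carbons. The two products differ in which ring carbon carries which group.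

One would expect the fork to be settled by a weak polar match between the ends of the two molecules. The forecaster reasoned that C3 would be the more nucleophilic end of the sulfine and that O6 would tolerate the more electron-poor partner. The forecaster assumed that the methyl group would donate weakly and enlarge the accepting orbital at C5. It reasoned that the cyanomethyl group would deplete C9 and that a bond from O6 to C9 would be the favourable match. The forecaster argued that path 1 would unite this polar pairing with the pairing preferred by the frontier orbitals. The forecaster judged that the aryl ring on C3 would come alongside the small methyl group on C5 more readily than alongside the cyanomethyl group on C9. The forecaster expected that path 1 would have the lower barrier.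

Unless something else is named, an energy here is an electronic energy at ωB97M-V/def2-TZVP on geometries from B3LYP-D3(BJ)/def2-SVP in the gas phase, and a barrier is counted from the separated molecules. The blind forecast that path 1 would have the lower barrier does not hold: the barrier in electronic energy above the separated molecules at ωB97M-V/def2-TZVP//B3LYP-D3(BJ)/def2-SVP in the gas phase on path 2, 16.9 kcal/mol, and that on path 1, 17.8 kcal/mol, are about the same.

The two saddle points can now be taken in turn, and the discussion keeps to the two forming bonds of each. In each of them the reacting atoms form a ring of five atoms: C3, S8, O6, C5 and C9. The optimised structure on path 2 shows 2.23 Å for C3-C9 and 2.15 Å for O6-C5 at the transition state of path 2. Lengths are one measure of a saddle point, and bond orders are another. The bond orders are of Wiberg's kind, in the IAO basis, at B3LYP-D3(BJ)/def2-SVP. C3-C9 stands at 33% of its change in bond order at the transition state of path 2, and O6-C5 stands at 27% of its change in bond order.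

Turning to the other pairing, the saddle point has 2.25 Å for C3-C5 and 2.11 Å for O6-C9 at the transition state of path 1. C3-C5 stands at 32% of its change in bond order, and O6-C9 stands at 28% of its change in bond order. C3-C5 and O6-C9 are about equally far along at the transition state of path 1. As for where the saddle points stand on their paths, the transition state is early in both paths.

With both geometries in hand, the barriers come back to the question of the fork. Placed side by side, the barrier in electronic energy above the separated molecules at ωB97M-V/def2-TZVP//B3LYP-D3(BJ)/def2-SVP in the gas phase of path 1 and that of path 2 lie 0.9 kcal/mol apart, which counts as about the same. Path 2 and path 1 lie too close to name a winner.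

Beyond the saddle points lie the two rings drawn above. The reaction energy in electronic energy between the separate, relaxed molecules of the two sides at ωB97M-V/def2-TZVP//B3LYP-D3(BJ)/def2-SVP in the gas phase on path 2, -55.5 kcal/mol, is lower than that on path 1, -52.6 kcal/mol. The two saddle points also carry a second pair of barriers, at the level used for the geometries: the barrier in electronic energy above the separated molecules at B3LYP-D3(BJ)/def2-SVP in the gas phase on path 2, 7.1 kcal/mol, and that on path 1, 8.0 kcal/mol, are about the same.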